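Start with the ring of atoms in which the bonds change, and read it from the reaction as drawn: `[N-:9]=[N+:8]=[O:4].CC(=O)OC[CH:1]=[C:6](C)C>>CC(=O)OC[C@@H:1]1[O:4][N:8]=[N:9][C:6]1(C)C`. The step drawn here, read from left to right, is a 1,3-dipolar cycloaddition of nitrous oxide to an alkene.

Which atoms make up that ring? Follow the labels: O4, N8 and N9 come from nitrous oxide, C1 and C6 from the alkene, and at the saddle point these reacting atoms form a ring of five atoms.

Now take the two partners one at a time. Nitrous oxide is a chain of three atoms, drawn with O4 at one end, N9 at the other and N8 in the middle. N8 bears the formal positive charge, N9 bears the formal negative charge, and O4 is drawn neutral. Neither end of the chain carries a substituent.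

What does the alkene bear at its reacting atoms? C1 carries one hydrogen and a methylene group, and that methylene group is bonded to the oxygen of an acetate ester. C6 carries two methyl groups and no hydrogen. You see, then, that the two ends of the double bond differ as drawn.

Which bonds change? Two new bonds form in the same step: O4-C1 joins the oxygen end of the chain to the carbon with the methylene group, and N9-C6 joins the nitrogen end to the carbon with the two methyl groups. O4-N8 drops to a single bond, and C1-C6 drops to a single bond. N9-N8 is drawn as a double bond on both sides of the arrow.

And what do you have on the right? One molecule with a five-membered ring, which you read round as C1, O4, N8, N9, C6 and back to C1. The formal charges are gone from the drawing. C6 is now bonded to N9, to C1 and to its two methyl groups. C1 is bonded to O4, to C6, to its hydrogen and to the methylene group, and it is drawn with a defined configuration. The acetate ester stands unchanged on that methylene group.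

At B3LYP-D3(BJ)/def2-SVP in the gas phase: electronic energies, counted from the complex of the two partners; a bond's progress is the share made of its change in Wiberg bond order between the path's two ends. 31.4 kcal/mol is the barrier, -0.1 kcal/mol the reaction energy. At the saddle point O4-C1 measures 2.09 Å (bond order 0.33) and N9-C6 measures 2.02 Å (bond order 0.42). 40%: so far, on the mean, the two forming bonds have come at the saddle point; over 71 steps of the class, computed alike, the median is 42%, and the middle eight tenths run from 39% to 46%: this step lies at the lower edge of that span, within a point of its end. These steps split at their median reaction energy, +0.9 kcal/mol: the half with the lower reaction energies has its saddle points at a median of 40%, the other half at 44%: in this class the bonds have come less far at the saddle points of the steps with the lower reaction energies; this step is of the half with the lower reaction energies. Beside two other classes computed alike, from the most downhill on, each with its median reaction energy and the median of how far the bonds have come at its saddle points: a 1,3-dipolar cycloaddition of a nitrile sulfide to an alkene, 410 steps: -33.6 kcal/mol, 27%; a hetero-Diels-Alder reaction of a heterodiene with an alkene, 165 steps: -29.0 kcal/mol, 35%; this step's class, 71 steps: +0.9 kcal/mol, 42%. A next step of this step's class has 4 points to allow for around the class's median: eight of ten or more of its steps keep within that; less far the lower that next step's reaction energy. At the more reliable ωB97M-V/def2-TZVP the median reaction energy for this step's class would be about -5 kcal/mol in place of +0.9 kcal/mol, so over half of the steps counted for it are downhill, not uphill. At ωB97M-V/def2-TZVP the median reaction energy for the 1,3-dipolar cycloaddition of a nitrile sulfide to an alkene would be about -44 kcal/mol in place of -33.6 kcal/mol.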